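Which bonds have to be made and broken in `C[Si](C)(C)[N:8]=[N+:5]=[N-:4].C[CH:1]=[CH2:3]>>C[Si](C)(C)[N:8]1[N:5]=[N:4][C@@H:1](C)[CH2:3]1`, and how high is the barrier on the way there?

Start with the bonds: N8-C3 forms, N4-C1 forms, N8-N5 drops to a single bond and C3-C1 drops to a single bond. The step drawn here, read from left to right, is a 1,3-dipolar cycloaddition of an azide to an alkene.

Now take the two molecules in turn. The azide `C[Si](C)(C)[N:8]=[N+:5]=[N-:4]` is trimethylsilyl azide: a silicon atom with three methyl groups is bonded to N8, and the chain runs on from N8 through N5 to N4. As drawn, N8-N5 and N5-N4 are both double bonds, N5 has a formal positive charge and N4 has a formal negative charge. The alkene `[CH2:3]=[CH:1]C` is propene: C1 bears the methyl group and one hydrogen, C3 is the methylene end with two hydrogens, and C3-C1 is the double bond between them.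

Nothing has to break outright, and each molecule stays in one piece as drawn. The two ends of the azide chain meet the two ends of the double bond: N8, the nitrogen with the silicon, meets the methylene end C3, and N4, the nitrogen with no substituent, meets C1, the carbon with the methyl group. N5-N4 is drawn as a double bond on both sides of the arrow.

The product `C[C@H:1]1[CH2:3][N:8]([Si](C)(C)C)[N:5]=[N:4]1` has a new five-membered ring of N8, N5, N4, C1 and C3, with no formal charge anywhere. N8 now bears the silicon, N5 and C3, while C1 now bears N4, C3, the methyl group and one hydrogen, and is drawn as a stereocentre of one configuration.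

On geometries from B3LYP-D3(BJ)/def2-SVP throughout: electronic energies in the gas phase, with barriers from the separated molecules. At B3LYP/def2-SVP this step's barrier is 24.2 kcal/mol, at B3LYP-D3(BJ)/def2-SVP 17.8 kcal/mol: a move by -6.4 kcal/mol. Of its class 443 steps are computed alike: for them that move has a median of -7.8 kcal/mol, and eight of ten lie between -9.4 kcal/mol and -6.3 kcal/mol: this step lies inside that span. The barrier at B3LYP/def2-SVP with the class's median added came within 1.6 kcal/mol of the barrier at B3LYP-D3(BJ)/def2-SVP in eight of ten or more of these steps: allow for as much on a next step of the class. Held against this step: the sum, 16.4 kcal/mol, lies 1.4 kcal/mol from the barrier at B3LYP-D3(BJ)/def2-SVP, 17.8 kcal/mol: inside the allowance.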